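On seeing the two structures, the forecaster pictured a concerted group transfer of the ene type in the fragmentation direction. Let us put the molecules on the board: partner A is `[H]/[N:5]=[C:4](\[CH2:7]O)OC`, which bears H5, C4, N5 and C7, and partner B is `[CH2:6]=[NH:2]`, which bears N2 and C6. In partner A, C4 carries a methoxy group and a double bond to N5, N5 carries H5, and C7 is a methylene bearing a hydroxyl group. Partner B is a bare imine, with N2 double-bonded to C6. Reading across the arrow, we see that C7-C4 breaks, C7-C6 forms, and H5 passes from N5 to N2. As drawn, C4-N5 becomes a triple bond and C6-N2 drops to a single bond. The six reacting atoms C7, C4, N5, H5, N2 and C6 form a ring at the transition state.

The forecaster reasoned that the methoxy group on C4 should ease the breaking of C7-C4 somewhat. It reasoned that the imine nitrogen should be a good hydrogen acceptor and that the H5 transfer would be facile. The forecaster expected the cleavage of C7-C4 to be the expensive part of the climb. It argued that a fragmentation of this kind should cost more than an ordinary ene addition. The forecaster expected C7-C6 to be long and only partly made at the transition state. It expected the hydrogen to sit nearer the midpoint of its transfer. The forecaster judged the exchange of bonds to be close to thermoneutral or mildly exothermic, and it concluded that the transition state should be central.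

Now we turn to the calculation and the height of the climb. For that we need the convention of our energies: unless something else is named, an energy here is an electronic energy at M06-2X/def2-TZVP on geometries from B3LYP-D3(BJ)/def2-SVP in the gas phase, and a barrier is counted from the complex of the two partners. The barrier in electronic energy above the complex of the two partners in the gas phase, always with the saddle point and the minima on both sides as optimised at B3LYP-D3(BJ)/def2-SVP, comes to 81.3 kcal/mol at B3LYP-D3(BJ)/def2-SVP, 90.6 kcal/mol at ωB97M-V/def2-TZVP and 88.0 kcal/mol at M06-2X/def2-TZVP. The blind forecast of 39.0 kcal/mol for the barrier in electronic energy above the complex of the two partners at M06-2X/def2-TZVP//B3LYP-D3(BJ)/def2-SVP in the gas phase lies 49.0 kcal/mol under the calculated value.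

How is the climb divided between the two partners? The electronic distortion energy of partner B at B3LYP-D3(BJ)/def2-SVP in the gas phase, 6.8 kcal/mol, is smaller than that of partner A, 126.1 kcal/mol. Against those costs stands an electronic interaction energy of -57.9 kcal/mol between the two distorted partners at the transition state at B3LYP-D3(BJ)/def2-SVP in the gas phase. The ends of the path are separated by a reaction energy in electronic energy between the minima at the two ends of the path at M06-2X/def2-TZVP//B3LYP-D3(BJ)/def2-SVP in the gas phase that comes to 4.0 kcal/mol. At this level and between these minima, the reaction lies further uphill than the forecaster's guess of close to thermoneutral or mildly exothermic.

Let us look next at the frontier orbitals on the board. The gap from the HOMO of partner A to the LUMO of partner B at B3LYP-D3(BJ)/def2-SVP, 6.7 eV, is smaller than the gap from the HOMO of partner B to the LUMO of partner A at B3LYP-D3(BJ)/def2-SVP, 7.7 eV.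

Now the geometry, beginning with the new carbon-carbon bond. The optimised structure has a C7-C6 distance of 2.45 Å at the transition state, set against a C7-C6 distance of 1.53 Å at the product end of the path. The blind forecast of 2.20 Å for C7-C6 at the transition state is 0.25 Å shorter than the calculated value.

Our attention moves to the migrating hydrogen on its new nitrogen. Here the calculated path holds an N2-H5 distance of 1.09 Å, set against an N2-H5 distance of 1.02 Å at the product end of the path. The blind forecast of 1.30 Å for N2-H5 at the transition state is 0.21 Å longer than the calculated value.

The two bonds that break complete the ring on the board. Between the carbons we find a C7-C4 distance of 1.52 Å at the reactant end of the path and a C7-C4 distance of 2.15 Å at the transition state. Between hydrogen and the old nitrogen we find an H5-N5 distance of 1.03 Å at the reactant end of the path and an H5-N5 distance of 1.57 Å at the transition state.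

Before we ask how far the bonds have come, one convention: bond orders are Wiberg bond orders in the IAO basis and charges are IAO charges, at B3LYP-D3(BJ)/def2-SVP. Charge passes between the partners as well: partner A has taken up 0.10 e of charge at the transition state, and partner B has given up 0.10 e of charge at the transition state. Let us write the bond orders of the four bonds side by side. The bond order of N2-H5 at the transition state, 0.68, is larger than that of C7-C6, 0.29, and the bond order of C7-C4 at the transition state, 0.40, is larger than that of H5-N5, 0.22. Measured against the ends of the path, C7-C6 has covered 29% of the way to its product bond order at the transition state, and N2-H5 has covered 73% of the way to its product bond order. On the breaking side, C7-C4 has covered 58% of the way to its product bond order, and H5-N5 has covered 77% of the way to its product bond order. The four forming and breaking bonds have made 60% of their change in bond order on average, with a synchronicity of 0.82 at the transition state. The blind forecast that the transition state would be central holds: this is a central transition state.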